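I start with the drawing: `c1cccc2c1cccc2CN1[CH:1]CCC1=O.[CH2:4]=[CH:6]C#N>>O=C1CC[C@H:1](N1Cc1cccc2c1cccc2)[CH2:4][CH:6]C#N`. I read the groups first. The radical carbon C1 sits right next to the lactam nitrogen. That nitrogen carries a naphthylmethyl group and the lactam carbonyl. The lactam ring has five atoms. On the alkene, C4 is the bare methylene end and C6 carries the cyano group. Now the bonds. C1-C4 forms. C4-C6 falls to a single bond. In the product the unpaired electron sits on C6, beside the cyano group.

In kind, the step is an addition of a carbon radical to an alkene that bears an acceptor group.

What would the structures lead one to expect? The forecaster reasoned that the nitrogen lone pair would make the radical nucleophilic, while the amide carbonyl would temper that donation. It reasoned that the cyano group would lower the acceptor orbital of the alkene, so the polar match should be good. It expected an early transition state with a long forming bond. The forecaster argued that dispersion and dipole contacts would bind the two partners. It reasoned that part of that binding must be given up at the attack geometry, and that stiffening soft modes would cost further free energy.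

I turn to the transition state. For the forming bond, the calculation yields C1-C4 at 2.34 Å in the transition structure. The guess of 2.30 Å for C1-C4 turned out 0.04 Å too short. Now the other bond. I set three pictures side by side: C4-C6 at 1.33 Å in the path's first minimum, C4-C6 at 1.36 Å at the saddle and C4-C6 at 1.49 Å at the path's product end.

Next I need energies: barriers count from the two partners' complex, in gas-phase free energy (298 K and 1 atm, low modes treated after Grimme). A neural network potential named OrbMol v2 yielded both geometries and energies. How high is the step? It carries a 9.0 kcal/mol barrier. The blind guess of 10.0 kcal/mol for the barrier lay 1.0 kcal/mol too high. And the product? I find a reaction energy of -15.5 kcal/mol between the path's two minima. The barrier counts from one conformer and arrangement of the partners, and a lower one may exist. The potential approximates ωB97M-V in def2-TZVPD.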